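What can be read off the drawing alone? The reactant `O[CH:3]1[NH:2][CH:7]2C[CH:6]1[CH:9]=[CH:4]2` is a bicycle. C3 bears a hydroxy group and is joined to N2, which carries one hydrogen. C3 is also joined to C6, and N2 to C7. An unlabelled methylene bridge joins C6 and C7. C6 is also joined to C9 and C7 to C4, and C4-C9 is drawn as a double bond. The products are `[H]/[N:2]=[CH:3]\O` and `C1[CH:7]=[CH:4][CH:9]=[CH:6]1`. Two bonds are cut: C3-C6 breaks and C7-N2 breaks. In the drawn products C3-N2 rises to a double bond, C6-C9 rises to a double bond, C7-C4 rises to a double bond, and C4-C9 drops to a single bond.

What would somebody with only these drawings say? The forecaster reasoned that the hydroxy oxygen could feed electrons to C3 as that carbon lets go of its neighbour. It thought that positive character at C3 would then be shared by oxygen and nitrogen, and that negative character would rest on the allylic carbons. The carbon-carbon bond was therefore expected to stretch ahead of the carbon-nitrogen bond. The forecaster argued that neither fragment would last as a separate charged species, so that the path should run over a single saddle in one stage. For the height, the forecaster reasoned that two sigma bonds would have to be paid for ahead of the gain from the new double bonds. It thought that the bicyclic skeleton, the ring nitrogen and the hydroxy group would each take something off that price. The fragments were pictured as still bound at the saddle, and the transition state was expected to be central.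

Each of these claims needs a number. Two conventions have to be fixed ahead of any number. On the energies, the level is B3LYP-D3(BJ)/def2-SVP in the gas phase and the energies are given in electronic energy, unless something else is named; a barrier is counted from the minimum at the reactant end of the path. On the bonds, charges are IAO charges and bond orders are Wiberg bond orders in the IAO basis.

Where do the two breaking bonds stand part of the way up? The thing to look at is the pair of lengths side by side: 24% into the stretch of the path in which the bonds change, the electronic energy at B3LYP-D3(BJ)/def2-SVP in the gas phase stands at 23.9 kcal/mol above the minimum at the reactant end of the path; C3-C6 is 1.89 Å long (bond order 0.73), C7-N2 is 1.83 Å long (0.76).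

The next place to look lies just beyond the top, again with both bonds side by side: 50% into that stretch the energy stands at 32.5 kcal/mol; C3-C6 is 2.16 Å long (bond order 0.37), C7-N2 is 2.08 Å long (0.39).

Which bond goes when? On the sequence: the blind forecast that C3-C6 would change before C7-N2 along the path does not hold: along the path C3-C6 and C7-N2 change together.

Does anything interrupt the path between its two ends? On its shape: the forecast that the path would run in one stage holds: the path has a single stage.

Where is the top? The calculation says that the transition state lies at 45% of the stretch of the path in which the bonds change. On its position: the blind forecast that the transition state would be central holds: judged by how far the bond changes have come, the transition state is central.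

How high is it? The calculation gives a 32.9 kcal/mol barrier in electronic energy above the minimum at the reactant end of the path at B3LYP-D3(BJ)/def2-SVP in the gas phase. A sceptic asks at once what a second functional makes of the same geometries, and there the calculation gives a 40.2 kcal/mol barrier in electronic energy above the minimum at the reactant end of the path at ωB97M-V/def2-TZVP//B3LYP-D3(BJ)/def2-SVP in the gas phase. On the height: the blind forecast of 34.0 kcal/mol for the barrier in electronic energy above the minimum at the reactant end of the path at B3LYP-D3(BJ)/def2-SVP in the gas phase came out 1.1 kcal/mol too high, which counts as a hit.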